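The bonds to be made and broken stand in `C1CC1[N+:1](=[CH2:8])[O-:5].C[C:3](C)=[CH:2][N+](=O)[O-]>>C[C:3]1(C)[O:5][N:1](C2CC2)[CH2:8][C@@H:2]1[N+](=O)[O-]`. C8-C2 forms and O5-C3 forms. C8-N1 drops to a single bond, and C2-C3 drops to a single bond. As drawn, from left to right, this step is a 1,3-dipolar cycloaddition of a nitrone to an alkene.

Which atoms meet which? In `[CH2:8]=[N+:1]([O-:5])C1CC1`, C8 is the methylene end and O5 is the oxygen, with a formal negative charge; N1 stands between them, with a formal positive charge, and carries the cyclopropyl ring. In `C[C:3](C)=[CH:2][N+](=O)[O-]`, C2 carries the nitro group and one hydrogen, and C3 carries two methyl groups. The methylene carbon therefore meets the carbon with the nitro group, and the oxygen meets the carbon with the two methyl groups.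

Where do the geometries come from? The saddle point and the minima on both sides were optimised at B3LYP-D3(BJ)/def2-SVP. At the saddle point the reacting atoms form a ring of five atoms, and its shape is exo. Three other levels enter as single points on those geometries.

What is open? How high is the barrier, and what does each of the three levels do to it? Energies are given in electronic energy at B3LYP-D3(BJ)/def2-SVP in the gas phase and a barrier is counted from the separated molecules, unless something else is named.

Start with the two other basis sets under the same functional. What does the step to B3LYP-D3(BJ)/6-31G(d) do? In electronic energy in the gas phase, the change from B3LYP-D3(BJ)/def2-SVP to B3LYP-D3(BJ)/6-31G(d)//B3LYP-D3(BJ)/def2-SVP moves the barrier, counted from the separated molecules, by 0.4 kcal/mol: the two values count as about the same.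

And the step to B3LYP-D3(BJ)/def2-TZVP? In electronic energy in the gas phase, the change from B3LYP-D3(BJ)/def2-SVP to B3LYP-D3(BJ)/def2-TZVP//B3LYP-D3(BJ)/def2-SVP raises the barrier, counted from the separated molecules, by 4.7 kcal/mol.

The third single point keeps the basis set and changes the functional. What does PBE0-D3(BJ)/def2-SVP do? In electronic energy in the gas phase, the change from B3LYP-D3(BJ)/def2-SVP to PBE0-D3(BJ)/def2-SVP//B3LYP-D3(BJ)/def2-SVP lowers the barrier, counted from the separated molecules, by 1.2 kcal/mol.

With the shifts told, how high is the barrier itself at each level? On the geometries optimised at B3LYP-D3(BJ)/def2-SVP, the saddle point's and those of the minima on both sides, the barrier in electronic energy above the separated molecules in the gas phase comes to 5.8 kcal/mol at B3LYP-D3(BJ)/def2-SVP, 5.4 kcal/mol at B3LYP-D3(BJ)/6-31G(d), 10.5 kcal/mol at B3LYP-D3(BJ)/def2-TZVP and 4.6 kcal/mol at PBE0-D3(BJ)/def2-SVP.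

One question is left: how far apart do the two sides lie, from `C=[N+]([O-])C1CC1` and `CC(C)=C[N+](=O)[O-]` to `CC1(C)ON(C2CC2)C[C@@H]1[N+](=O)[O-]`? The step comes out with a reaction energy that comes to -30.8 kcal/mol between the separate, relaxed molecules of the two sides, in electronic energy at B3LYP-D3(BJ)/def2-SVP in the gas phase. The first single point has a reaction energy that comes to -31.7 kcal/mol between the separate, relaxed molecules of the two sides, in electronic energy at B3LYP-D3(BJ)/6-31G(d)//B3LYP-D3(BJ)/def2-SVP in the gas phase. The second brings a reaction energy that comes to -23.8 kcal/mol between the separate, relaxed molecules of the two sides, in electronic energy at B3LYP-D3(BJ)/def2-TZVP//B3LYP-D3(BJ)/def2-SVP in the gas phase. The third single point gives a reaction energy that comes to -37.8 kcal/mol between the separate, relaxed molecules of the two sides, in electronic energy at PBE0-D3(BJ)/def2-SVP//B3LYP-D3(BJ)/def2-SVP in the gas phase. Outside that comparison, ωB97M-V/def2-TZVP, which benchmarks usually find more accurate, gives this step a barrier of 9.9 kcal/mol and a reaction energy of -36.1 kcal/mol on the same geometries.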